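Read this step with me, and start with the groups that stand on and beside its reacting atoms: `CC(=O)N(C)[C@]1(C)C[C@H:1]2[C:5](=O)[O:4][C@@H:8]1[CH:9]=[CH:7]2>>O=[C:5]=[O:4].CC(=O)N(C)[C@]1(C)C[CH:1]=[CH:7][CH:9]=[CH:8]1`. As drawn, from left to right, this step is a retro-Diels-Alder loss of carbon dioxide from the bicyclic adduct of a 2-pyrone and an alkene. What sits on C8? It carries one hydrogen, O4 of the ring ester, the alkene carbon C9, and a ring carbon that bears a methyl group and an amide nitrogen; that nitrogen has a methyl group and an acetyl group of its own. And on C1? It also carries one hydrogen, and its other neighbours are the carbonyl carbon C5, the alkene carbon C7 and a methylene group. That methylene group is bonded to the ring carbon with the amide nitrogen. C1 and C8 are the two bridgeheads of the reactant, and you can trace three links between them: C5 with O4, C7 with C9, and the methylene group with the amide-bearing carbon. What stands on the other side? You find two molecules. One is carbon dioxide, made up of C5, O4 and the carbonyl oxygen of C5. The other is a ring of six carbons with two carbon-carbon double bonds. In that ring C1, C7, C9 and C8 form an unbroken chain, and each of the four has one hydrogen. Which bonds are gone? C1-C5 breaks, and C8-O4 breaks. Which bonds are new? Between new pairs of atoms there are none, as the step joins no two atoms that were apart. C1-C7 rises to a double bond, C9-C8 rises to a double bond, and C7-C9 drops to a single bond. O4-C5 rises to a double bond. One set of geometries, optimised at B3LYP-D3(BJ)/def2-SVP, serves both levels; the comparison is of electronic energies in the gas phase; each reaction energy is taken between the separate, relaxed molecules of the two sides. From B3LYP/def2-SVP to B3LYP-D3(BJ)/def2-SVP this step's reaction energy goes from -9.5 kcal/mol to -3.7 kcal/mol; that is a shift of +5.8 kcal/mol. Over 384 counted steps of this class, shifts run from +5.5 kcal/mol to +7.2 kcal/mol in eight cases of ten, with a median of +6.2 kcal/mol; among those counted, this step lies inside that span. For a further step of this class, its reaction energy at B3LYP/def2-SVP plus 6.2 kcal/mol stands for the one at B3LYP-D3(BJ)/def2-SVP; 1.0 kcal/mol is the margin (how far that span reaches from its median); what the margin covers is the shift's spread among the counted steps, not the error of either level. Worked on this step, -9.5 kcal/mol plus 6.2 kcal/mol makes -3.3 kcal/mol; the calculation at B3LYP-D3(BJ)/def2-SVP has -3.7 kcal/mol, 0.4 kcal/mol away, inside the margin.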